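Two bonds have to be made in `C=C[N:6]=[N+:5]=[N-:8].C/[CH:3]=[CH:2]/CO>>C=C[N:6]1[N:5]=[N:8][C@@H:2](CO)[C@@H:3]1C`: N6-C3 and N8-C2. Nothing is drawn as breaking outright, but C3-C2 drops to a single bond, and so does N6-N5. N6 carries the vinyl group of the azide, C3 carries the methyl group of the alkene and C2 its hydroxymethyl group. The product holds a five-membered ring of N6, N5, N8, C2 and C3. As drawn, from left to right, this step is a 1,3-dipolar cycloaddition of an azide to an alkene.

What has to be known before any energy can be read? Where the geometries come from. The saddle point and the minima on both sides were optimised at B3LYP-D3(BJ)/def2-SVP in the gas phase, and at that saddle point the reacting atoms form a ring of five atoms. Every other level met below is a single point on those same geometries. Two questions are open: how high does the saddle point stand, and how much does the answer depend on the level asked? Unless the sentence names something else, read every energy as electronic energy at B3LYP-D3(BJ)/def2-SVP in the gas phase and every barrier as measured from the separated molecules.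

How high, then, at the level of the geometries? The calculation gives a 12.1 kcal/mol barrier above the separated molecules, in electronic energy at B3LYP-D3(BJ)/def2-SVP in the gas phase. And what separates the two ends of the step? The answer here is a -33.7 kcal/mol reaction energy between the separate, relaxed molecules of the two sides, in electronic energy at B3LYP-D3(BJ)/def2-SVP in the gas phase.

Does the barrier depend on the level chosen? Take B3LYP/def2-SVP next, which keeps the basis set. Its single point gives an 18.8 kcal/mol barrier above the separated molecules, in electronic energy at B3LYP/def2-SVP//B3LYP-D3(BJ)/def2-SVP in the gas phase. For the two ends of the step it gives a -26.4 kcal/mol reaction energy between the separate, relaxed molecules of the two sides, in electronic energy at B3LYP/def2-SVP//B3LYP-D3(BJ)/def2-SVP in the gas phase. What is the shift? Set against B3LYP-D3(BJ)/def2-SVP, B3LYP/def2-SVP//B3LYP-D3(BJ)/def2-SVP raises the barrier, counted from the separated molecules, by 6.7 kcal/mol; both barriers are in electronic energy in the gas phase.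

Now the functional of the geometries' own level stays and the basis set changes, to B3LYP-D3(BJ)/6-31G(d). Here the saddle point comes out with a 10.8 kcal/mol barrier above the separated molecules, in electronic energy at B3LYP-D3(BJ)/6-31G(d)//B3LYP-D3(BJ)/def2-SVP in the gas phase. The ends of the step are separated by a -35.6 kcal/mol reaction energy between the separate, relaxed molecules of the two sides, in electronic energy at B3LYP-D3(BJ)/6-31G(d)//B3LYP-D3(BJ)/def2-SVP in the gas phase. And the shift? Set against B3LYP-D3(BJ)/def2-SVP, B3LYP-D3(BJ)/6-31G(d)//B3LYP-D3(BJ)/def2-SVP lowers the barrier, counted from the separated molecules, by 1.3 kcal/mol; both barriers are in electronic energy in the gas phase.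

What does a second functional say? The next three levels are one functional on three basis sets, beginning with ωB97X-D/def2-SVP. That level assigns the saddle point a 16.9 kcal/mol barrier above the separated molecules, in electronic energy at ωB97X-D/def2-SVP//B3LYP-D3(BJ)/def2-SVP in the gas phase. Between the two ends of the step stands a -40.3 kcal/mol reaction energy between the separate, relaxed molecules of the two sides, in electronic energy at ωB97X-D/def2-SVP//B3LYP-D3(BJ)/def2-SVP in the gas phase. Set against B3LYP-D3(BJ)/def2-SVP, ωB97X-D/def2-SVP//B3LYP-D3(BJ)/def2-SVP raises the barrier, counted from the separated molecules, by 4.8 kcal/mol; both barriers are in electronic energy in the gas phase.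

What happens on the next basis set, ωB97X-D/6-311+G(d,p)? The same geometries now carry an 18.1 kcal/mol barrier above the separated molecules, in electronic energy at ωB97X-D/6-311+G(d,p)//B3LYP-D3(BJ)/def2-SVP in the gas phase. The two ends of the step come to a -37.6 kcal/mol reaction energy between the separate, relaxed molecules of the two sides, in electronic energy at ωB97X-D/6-311+G(d,p)//B3LYP-D3(BJ)/def2-SVP in the gas phase. Set against B3LYP-D3(BJ)/def2-SVP, ωB97X-D/6-311+G(d,p)//B3LYP-D3(BJ)/def2-SVP raises the barrier, counted from the separated molecules, by 6.0 kcal/mol; both barriers are in electronic energy in the gas phase.

One level is left to ask, ωB97X-D/def2-TZVP. For the saddle point it gives a 21.1 kcal/mol barrier above the separated molecules, in electronic energy at ωB97X-D/def2-TZVP//B3LYP-D3(BJ)/def2-SVP in the gas phase. For the ends of the step it gives a -34.3 kcal/mol reaction energy between the separate, relaxed molecules of the two sides, in electronic energy at ωB97X-D/def2-TZVP//B3LYP-D3(BJ)/def2-SVP in the gas phase. Set against B3LYP-D3(BJ)/def2-SVP, ωB97X-D/def2-TZVP//B3LYP-D3(BJ)/def2-SVP raises the barrier, counted from the separated molecules, by 9.0 kcal/mol; both barriers are in electronic energy in the gas phase.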